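On seeing `CCC(C)(O)CC(=O)O` set beside `CCC(O)(O)CC(C)=O`, the forecaster thought of an ethyl group that would hop from one carbon to another while a proton crosses between two oxygens. The labelled reaction is `C[CH2:9][C:4](C)(C[C:2](O)=[O:8])[OH:7]>>C[CH2:9][C:2](O)(C[C:4](C)=[O:7])[OH:8]`. The drawn structures say what has to happen. C4-C9 breaks and C9-C2 forms, so the methylene carbon of the ethyl group changes its partner. O7-H7 breaks and O8-H7 forms, so the hydroxyl proton changes its oxygen. C4-O7 rises to a double bond, and C2-O8 drops to a single bond.

How high would such a step lie? The forecaster reasoned that a saturated alkyl carbon should be a poor migrating group in a cyclic arrangement of this kind. It reasoned that C9 would have to leave C4 with no delocalisation to support it, so that the old carbon-carbon bond should be largely broken before the new one could repay anything. The forecaster thought that the substituents at the carbinol carbon might help somewhat, and that the carboxyl carbon could serve as an acceptor once the proton relay began. Even so, a very high barrier was expected.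

Where on the path would the saddle point sit? The forecaster argued that the step should cost energy, since an acid and a tertiary alcohol would be traded for a ketone and a geminal diol. From that it inferred that the transition state should lie toward the product side. C4-C9 was expected to be stretched well beyond its resting length. The proton was expected to stand somewhat past the midpoint of its way from O7.

Now to the optimised saddle point, and to its shape to begin with. The reacting atoms C9, C4, O7, H7, O8 and C2 form a ring of six atoms there, and the vibrational analysis yields a single imaginary frequency of 925i cm-1. As for what moves in that mode, of the stretching of the four forming and breaking bonds in the imaginary mode, O7-H7 makes up 55%, and of the stretching of the four forming and breaking bonds in the imaginary mode, O8-H7 makes up 38%.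

What has become of the old carbon-carbon bond? The path starts with C4-C9 measuring 1.55 Å at the reactant end of the path, and the saddle point has C4-C9 measuring 2.28 Å at the transition state. The forecast of 2.15 Å for C4-C9 was 0.13 Å too short, which counts as a hit. The new bond on the other side of the ring appears as C9-C2 measuring 2.27 Å.

Where is the proton? It sets out with O7-H7 measuring 0.97 Å at the reactant end of the path, and the saddle point shows O7-H7 measuring 1.32 Å at the transition state. On this distance, the forecast of 1.25 Å for O7-H7 was 0.07 Å too short, which counts as a hit. Toward the receiving oxygen the structure has O8-H7 measuring 1.13 Å.

How far has each bond come? A word on the measures is needed here: the charges are IAO charges and the bond orders are of Wiberg's kind, in the IAO basis, at B3LYP-D3(BJ)/def2-SVP. For the two breaking bonds, C4-C9 has made 65% of its change in bond order at the transition state, and O7-H7 has made 65% of its change in bond order. For the two forming bonds, O8-H7 has made 63% of its change in bond order, and C9-C2 has made 34% of its change in bond order. Over the whole set, on average the four forming and breaking bonds stand at 57% of their change in bond order. With regard to the place of the saddle point along the path, the blind forecast that the transition state would be late does not hold: this is a central transition state.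

Does charge collect on the migrating carbon? The analysis assigns a charge of -0.24 e on C9 at the reactant end of the path and a charge of -0.42 e on C9 at the transition state. The carbon that it leaves carries a charge of 0.25 e on C4 at the reactant end of the path and a charge of 0.35 e on C4 at the transition state.

What remains is the height of the climb. The convention comes before the numbers: the level is ωB97M-V/def2-TZVP//B3LYP-D3(BJ)/def2-SVP in the gas phase and the energies are given in electronic energy, unless something else is named; a barrier is counted from the minimum at the reactant end of the path. Between the two ends the calculation finds a reaction energy of 13.1 kcal/mol in electronic energy between the minima at the two ends of the path at ωB97M-V/def2-TZVP//B3LYP-D3(BJ)/def2-SVP in the gas phase. Two other functionals may be heard on the climb itself. One of them yields a barrier of 71.3 kcal/mol in electronic energy above the minimum at the reactant end of the path at B3LYP-D3(BJ)/def2-SVP in the gas phase. The other yields a barrier of 78.1 kcal/mol in electronic energy above the minimum at the reactant end of the path at M06-2X/def2-TZVP//B3LYP-D3(BJ)/def2-SVP in the gas phase. The reference method arrives at a barrier of 78.3 kcal/mol in electronic energy above the minimum at the reactant end of the path at ωB97M-V/def2-TZVP//B3LYP-D3(BJ)/def2-SVP in the gas phase. The blind forecast of 62.0 kcal/mol for the barrier in electronic energy above the minimum at the reactant end of the path at ωB97M-V/def2-TZVP//B3LYP-D3(BJ)/def2-SVP in the gas phase was 16.3 kcal/mol too low.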